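What goes on in `C[N:5](N[C:6](O)=[CH2:3])[CH3:2]>>C[N-:5]/[NH+]=[C:6](/O)[CH2:3][CH3:2]`, and how does the path run?

Let us begin with what the drawing gives. N5 carries two methyl groups, and C2 is the carbon of one of them. N5 is also joined to a nitrogen bearing one hydrogen, and that nitrogen sits on C6. C6 carries a hydroxyl group and a double bond to the methylene end C3. On the right-hand side, C2 sits on C3. N5 keeps one methyl group and carries a formal negative charge, while the inner nitrogen carries a formal positive charge and a double bond to C6. So C2-C3 forms, C2-N5 breaks, and C6-C3 drops to a single bond.

From the structures one would expect the methyl group to be partly bonded to two centres at once across a small ring. The forecaster reasoned that this shift and the separation of charge should push the barrier up. The forecaster reasoned that the product should lie uphill, and it concluded that the transition state should be late. The forecaster thought that C2-N5 would change first, since the methyl group would have to travel some distance before overlap with C3 could begin. The forecaster expected one stage through one transition state.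

Now we follow the path itself. Energies are given in electronic energy at B3LYP-D3(BJ)/def2-SVP in the gas phase, unless something else is named, and a barrier is counted from the minimum at the reactant end of the path. The charges are IAO charges and the bond orders are of Wiberg's kind, in the IAO basis.

Take C2, the carbon on the move, with its two partners: at 1% of the stretch of the path in which the bonds change the electronic energy at B3LYP-D3(BJ)/def2-SVP in the gas phase is 29.1 kcal/mol above the minimum at the reactant end of the path, with C2-C3 at 2.64 Å (bond order 0.03), C2-N5 at 1.72 Å (0.93).

Where does the transition state lie? The transition state comes at 56% of the stretch of the path in which the bonds change. For that saddle point the calculation gives a barrier of 72.4 kcal/mol in electronic energy above the minimum at the reactant end of the path at B3LYP-D3(BJ)/def2-SVP in the gas phase. Beside it stands a barrier of 77.1 kcal/mol in electronic energy above the minimum at the reactant end of the path at ωB97M-V/def2-TZVP//B3LYP-D3(BJ)/def2-SVP in the gas phase. On the height of the saddle point, the blind forecast of 50.0 kcal/mol for the barrier in electronic energy above the minimum at the reactant end of the path at B3LYP-D3(BJ)/def2-SVP in the gas phase lies 22.4 kcal/mol under the calculated value. The blind forecast that the transition state would be late does not hold: judged by how far the bond changes have come, the transition state is central.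

And do the bonds change together or one after the other? The forecast that C2-N5 would change before C2-C3 along the path has the numbers leaning in its favour: they put C2-N5 ahead, though not by enough on every measure for a firm call. Bond by bond, C2-N5 reaches half of its change at 51% of the stretch of the path in which the bonds change, and C2-C3 reaches half of its change at 58% of that stretch. As for the shape of the path, the blind forecast that the path would run in one stage holds: along the path the bonds change in one stage.

Turn once more to C2 and its partners C3 and N5: at 96% of the stretch of the path in which the bonds change the electronic energy at B3LYP-D3(BJ)/def2-SVP in the gas phase is 46.4 kcal/mol above the minimum at the reactant end of the path, with C2-C3 at 1.76 Å (bond order 0.93), C2-N5 at 2.48 Å (0.07).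

The point at 96% of that stretch is not the path's end: its energy stands 31.2 kcal/mol above the minimum at the product end of the path. The step carries a 15.2 kcal/mol reaction energy in electronic energy between the minima at the two ends of the path at B3LYP-D3(BJ)/def2-SVP in the gas phase.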